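`COC/[C:8](C)=[S+:6]/[O-:3].FC(F)(F)[C:2]#[CH:4]>>COC[C@@:8]1(C)[S:6][O:3][CH:4]=[C:2]1C(F)(F)F`

`C/[C:8](C1OCCO1)=[S+:6]\[O-:3].FC(F)(F)[C:2]#[CH:4]>>C[C@@:8]1(C2OCCO2)[S:6][O:3][CH:4]=[C:2]1C(F)(F)F`

One class holds both reactions shown: taken from left to right as drawn, either one is a 1,3-dipolar cycloaddition of a sulfine (a thiocarbonyl oxide) to an alkyne.

Both reactions have the same alkyne on the left-hand side: its triple bond links C2, which bears the trifluoromethyl group, to C4, which bears one hydrogen. The second molecule on that side is, in each case, a sulfine in which C8 is double-bonded to S6 and O3 is attached to S6; S6 carries a formal positive charge and O3 a formal negative one. C8 also bears a methyl group and the group that differs between the members. The right-hand side of each reaction is one neutral molecule with a five-membered ring, read round as C8, S6, O3, C4, C2. In both members, two bonds are new on that side: C8-C2 and O3-C4. No bond between labelled atoms is gone. C8-S6 drops to a single bond. C2-C4 is a double bond on the right-hand side, where the left-hand side has a triple bond. The formal charges on S6 and O3 are absent from the right-hand side.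

The one group that is changed is the substituent on C8. In the methoxymethyl member, a methylene carbon bonded to C8 carries a methoxy oxygen. In the 1,3-dioxolan-2-yl member, a saturated five-membered ring with two oxygens is bonded to C8 through the ring carbon between those oxygens. On both sides of either reaction, this group sits directly on C8, an atom whose bonds change.

Neither the kind of energy nor the medium changes: each number is an electronic reaction energy in the gas phase; the four numbers rest on the structures optimised at B3LYP-D3(BJ)/def2-SVP; reaction energies are ranked with their signs, the more negative being the lower, and not ranked at 1.0 kcal/mol or less apart; right-hand side less left-hand side, taken between the separate, relaxed molecules of the two sides: that is either member's reaction energy. At B3LYP-D3(BJ)/def2-SVP the reaction energy of the methoxymethyl member is -71.2 kcal/mol and that of the 1,3-dioxolan-2-yl member -73.1 kcal/mol; the 1,3-dioxolan-2-yl member's reaction energy is the lower of the two, by 1.9 kcal/mol. Taken at B3LYP-D3(BJ)/def2-TZVP, the reaction energy is -50.2 kcal/mol in the methoxymethyl member's case and -52.2 kcal/mol in the 1,3-dioxolan-2-yl member's; the two differ by 2.0 kcal/mol, with the 1,3-dioxolan-2-yl member the lower. On paper, the 1,3-dioxolan-2-yl member's reaction forwards and the methoxymethyl member's backwards add up to an exchange, whose energy is the 1,3-dioxolan-2-yl member's reaction energy less the methoxymethyl member's. On going from B3LYP-D3(BJ)/def2-SVP to B3LYP-D3(BJ)/def2-TZVP the reaction energy of the methoxymethyl member shifts by +21.0 kcal/mol, the one of the 1,3-dioxolan-2-yl member by +20.9 kcal/mol; that takes the difference from -1.9 kcal/mol to -2.0 kcal/mol: a change of 0.1 kcal/mol. For 566 pairs from 461 reactions of the class, a reaction energy shifts by 18.9 kcal/mol in the median, a difference by 0.6 kcal/mol (sizes only); eight in ten differences change by 1.3 kcal/mol at most; a lower member can be named at B3LYP-D3(BJ)/def2-SVP in 435 pairs: at B3LYP-D3(BJ)/def2-TZVP the same member is lower in 389, the other in none, and the call is too close in 46; this pair is part of that count. Looking ahead to the next pair of this class, carry the difference at B3LYP-D3(BJ)/def2-SVP over unchanged; eight times out of ten the difference at B3LYP-D3(BJ)/def2-TZVP lies within 1.3 kcal/mol of that; the lower member stays the lower in 389 of 435 pairs that can be ranked; for a single reaction energy the median shift is 18.9 kcal/mol, two times the difference's 0.6 kcal/mol or more; what is measured is the change of level, not the error of either level. For this pair the rule is off by 0.1 kcal/mol, a miss within the 1.3 kcal/mol that covers eight pairs in ten; the ranking is the same both times: the 1,3-dioxolan-2-yl member lies lower at B3LYP-D3(BJ)/def2-SVP and at B3LYP-D3(BJ)/def2-TZVP.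

How often such an estimate holds was counted on some computed cases of the class; for further cases it may hold less often.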